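How high is the barrier to turning an amide group about its carbon-nitrogen bond when the nitrogen belongs to a ring? The drawings of compound P, `c1c2COC(N(C3CCN(CC3)C(c3ccc4oc([C@H:4]5CC[CH2:5][N:1]5[C:2](=[O:3])C)cc4c3)=O)c2ccc1)=O`, and compound Q, `n1nc(C)[c:6](s1)[C:11]([N:9]1[CH2:8]CN([C@@H]([CH2:10]1)C(NO)=O)S(c1ccc(OC)cc1)(=O)=O)=[O:7]`, pose this question. Each shows a rotation about the carbon-nitrogen bond in a tertiary amide. In both drawings the axis joins a carbonyl carbon to a ring nitrogen, and that nitrogen holds two ring carbons, one to each side of the axis. Both geometries and energies were computed with the neural network potential OrbMol v2. At the axis the drawings part ways. In compound P, C2 carries a methyl group and O3, and N1 belongs to a pyrrolidine ring; C4 bears a benzofuran ring system, while C5 is a plain methylene carbon. From the benzene ring of that system a carbonyl group leads to a piperidine nitrogen, forming another amide group, which stays outside the motion treated here. In compound Q, C11 carries O7 and, through C6, a thiadiazole ring with a methyl group, and N9 belongs to a piperazine ring. There C8 and C10 are both methylene carbons, and C10 is bonded to the ring carbon bearing a hydroxamic acid group. The other ring nitrogen carries a sulfonyl group with a methoxyphenyl ring. The motion is followed through the carbonyl oxygen and the two ring carbons on the nitrogen. In the first minimum C4 of compound P stands on the side of O3, and in the second minimum C5 does. C2-N1 of compound P goes from 1.36 Å in the first minimum to 1.44 Å in the transition structure and to 1.36 Å in the second minimum. The side of O7 of compound Q is held by C8 in the first minimum and by C10 in the second minimum. In the first minimum C11-N9 of compound Q is 1.36 Å, at the transition state 1.44 Å, in the second minimum 1.36 Å. The group joined through C11-C6 of compound Q turns as well. The potential was trained to match ωB97M-V with def2-TZVPD. Energies are read at the two minima and at the saddle point between them. The zero is the starting form, in gas-phase electronic energy. The two paths cross a saddle point 18.7 kcal/mol above the start for compound P and a barrier of 13.7 kcal/mol for compound Q. A single starting conformer stands behind each barrier. End minus start of compound P is 0.2 kcal/mol, too little to call one the lower. The end of compound Q lies at 0.8 kcal/mol against the start, which counts as level. Each molecule has a single located transition state here, and more may exist. Which of the two molecules crosses the higher barrier? Compound Q passes over a barrier 5.0 kcal/mol lower than that of compound P. The pair sets a methyl group against a thiadiazole ring at the carbonyl carbon, and a pyrrolidine ring against a piperazine ring at the nitrogen. These molecules differ in more than the groups next to the axis.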